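Let us begin at the reactant end of the path, where every bond still stands as drawn, and write the whole step on the board: `Clc1ccc([N:4]=[N+:8]=[N-:2])cc1.CO/[CH:7]=[CH:5]/C>>CO[C@@H:7]1[N:2]=[N:8][N:4](c2ccc(Cl)cc2)[C@H:5]1C`. The step drawn here, read from left to right, is a 1,3-dipolar cycloaddition of an azide to an alkene.

Take the left side of the arrow. The azide has three nitrogens in a row: N4 carries the chlorophenyl ring, N8 stands in the centre with the formal positive charge, and N2 stands at the terminus with the formal negative charge. The alkene beside it has two carbons joined by a double bond: C7 carries the methoxy group, C5 carries the methyl group, and each of the two also bears one hydrogen.

Now the right side. The drawing joins N4 to C5 and N2 to C7, so two bonds form, N4-C5 and N2-C7. Reading around the new ring we meet C7, N2, N8, N4 and C5, five atoms in all, and the formal charges of the azide are gone. C5-C7 drops to a single bond, and N4-N8 drops to a single bond as well. The methoxy group stays on C7, the methyl group stays on C5, and the chlorophenyl ring stays on N4.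

Before we walk the path, we fix our terms. The setting, unless another is named: electronic energy, B3LYP-D3(BJ)/def2-SVP, the gas phase, with a barrier measured from the complex of the two partners. By bond order is meant the Wiberg bond order in the IAO basis, by charge the IAO charge.

With the terms fixed, we can put our questions one at a time. Where on the path does the transition state lie? The transition state is reached at 42% of the stretch of the path in which the bonds change. How far have the two forming bonds come at that point, counted in bond order? The two forming bonds have made 34% of their change in bond order at the transition state, on average: by that measure (under 40% early, over 60% late) it is early; where it lies on the way, in per cent of the stretch, is another measure. And how high is the barrier? In the calculation, the climb comes out as a 22.2 kcal/mol barrier in electronic energy above the complex of the two partners at B3LYP-D3(BJ)/def2-SVP in the gas phase. Beside it stands a 26.5 kcal/mol barrier in electronic energy above the complex of the two partners at ωB97M-V/def2-TZVP//B3LYP-D3(BJ)/def2-SVP in the gas phase. The path runs in one stage.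

Now we put our eyes on N4 and C5, and on N2 and C7, and follow those two pairs of atoms along the stretch. 48% into the stretch of the path in which the bonds change, the electronic energy at B3LYP-D3(BJ)/def2-SVP in the gas phase stands at 21.7 kcal/mol above the complex of the two partners; N4-C5 is 2.10 Å long (bond order 0.38), N2-C7 is 2.09 Å long (0.42). We keep watching N4-C5 and N2-C7 as we go on toward the product side. 97% into that stretch the energy stands at -10.5 kcal/mol; N4-C5 is 1.61 Å long (bond order 0.88), N2-C7 is 1.58 Å long (0.90). At 97% of that stretch the path is not yet at its end: the energy there lies 10.5 kcal/mol above the minimum at the product end of the path. The calculation assigns the step a -21.0 kcal/mol reaction energy in electronic energy between the minima at the two ends of the path at B3LYP-D3(BJ)/def2-SVP in the gas phase.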